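Bonds to make and break in `[CH:6]#[N+:4][CH2-:2].O=[N+]([O-])/[CH:5]=[CH:3]/C(F)(F)F>>O=[N+]([O-])[C@H:5]1[CH2:2][N:4]=[CH:6][C@@H:3]1C(F)(F)F`: C6-C3 and C2-C5 are the two that form, and no bond breaks outright. As drawn, from left to right, this step is a 1,3-dipolar cycloaddition of a nitrile ylide to an alkene.

Take the ylide, `[CH:6]#[N+:4][CH2-:2]`: a chain of three heavy atoms, C6, N4 and C2. C6 carries one hydrogen and a triple bond to N4. N4 carries the formal positive charge. C2 is a methylene end with the formal negative charge, and N4-C2 is drawn as a single bond on both sides of the arrow. The alkene, `O=[N+]([O-])/[CH:5]=[CH:3]/C(F)(F)F`, has two reacting carbons, C5 and C3, each with one hydrogen. C5 bears the nitro group, C3 bears the trifluoromethyl group, and the two groups are drawn trans across the double bond. So the two ends of the ylide each find a partner: the methylene end C2 bonds to the nitro-bearing C5, and C6 bonds to the trifluoromethyl-bearing C3. C3-C5 drops to a single bond.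

The product, `O=[N+]([O-])[C@H:5]1[CH2:2][N:4]=[CH:6][C@@H:3]1C(F)(F)F`, is a five-membered ring with one nitrogen in it. N4 now has a double bond to C6 and no formal charge, and C2 is a ring methylene between N4 and C5. C5 bears the nitro group and one hydrogen, C3 bears the trifluoromethyl group and one hydrogen, and both carbons are drawn as stereocentres. Both barriers are electronic energies in the gas phase, counted from the complex of the two partners, on geometries from B3LYP-D3(BJ)/def2-SVP. The barriers here count from the complex to which the two molecules first bind: at B3LYP-D3(BJ)/def2-SVP it lies 8.9 kcal/mol below them, and from them the barrier would read -8.8 kcal/mol, a negative number. One caution: in a basis of this size each partner borrows the other's basis functions once the two are close, which lowers the complex and the transition state by a few kcal/mol against the separated molecules (basis-set superposition). The barrier of this step: 0.1 kcal/mol at B3LYP-D3(BJ)/def2-SVP; 0.5 kcal/mol at ωB97M-V/def2-TZVP; the move, +0.4 kcal/mol. Its class, 193 steps computed alike, has a median of +1.3 kcal/mol for that change, with eight of ten from +0.5 kcal/mol to +1.9 kcal/mol: this step lies under the lower end of that span. For a next step of this class computed alike: add the class's median to the barrier at B3LYP-D3(BJ)/def2-SVP and allow for 0.8 kcal/mol: in eight of ten or more of these steps the sum lay that near the barrier at ωB97M-V/def2-TZVP. On this step itself 0.1 kcal/mol with the median added gives 1.4 kcal/mol, 0.9 kcal/mol from the 0.5 kcal/mol at ωB97M-V/def2-TZVP: outside that allowance; with nothing added the two barriers lie 0.4 kcal/mol apart; this step is one of the 193 steps counted.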